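`C[C:4](C)=[N+:1]=[N-:6].O=[N+]([O-])c1cccc(C[C:9]#[CH:5])c1`

Two methyl groups sit on C4, the carbon end of the diazo unit of `CC(C)=[N+]=[N-]`. In `[CH:5]#[C:9]Cc1cccc([N+](=O)[O-])c1`, C5 is the terminal alkyne carbon and bears one hydrogen, while C9 carries a methylene group that leads to a benzene ring with a nitro group. The reaction as drawn is `C[C:4](C)=[N+:1]=[N-:6].O=[N+]([O-])c1cccc(C[C:9]#[CH:5])c1>>C[C:4]1(C)[N:1]=[N:6][C:9](Cc2cccc([N+](=O)[O-])c2)=[CH:5]1`. As drawn, from left to right, this step is a 1,3-dipolar cycloaddition of a diazo compound to an alkyne. Two bonds form, C4-C5 and N6-C9, and a five-membered ring closes. C4-N1 drops to a single bond, and C5-C9 drops to a double bond.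

The forecaster reasoned that the two methyl groups should make the dipole more nucleophilic. It reasoned that the nitro group should exert only a weak inductive pull on the alkyne across the methylene. The forecaster thought an alkyne a less reactive partner than a comparable alkene. The forecaster expected a strongly exothermic step from trading two pi bonds for two sigma bonds. It reasoned that a product with a quaternary carbon and an azo-type linkage should release less than one able to tautomerise.

How high is the climb to the saddle point? Unless something else is named, barriers are counted from the separated molecules and given in electronic energy, in the gas phase, at ωB97M-V/def2-TZVP//B3LYP-D3(BJ)/def2-SVP. On that footing, the calculation finds a barrier of 10.4 kcal/mol above the separated molecules, in electronic energy at ωB97M-V/def2-TZVP//B3LYP-D3(BJ)/def2-SVP in the gas phase. The blind forecast of 17.0 kcal/mol for the barrier in electronic energy above the separated molecules at ωB97M-V/def2-TZVP//B3LYP-D3(BJ)/def2-SVP in the gas phase proved 6.6 kcal/mol too high.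

The same saddle point can be quoted in other kinds of energy. The zero-point correction brings a barrier of 11.4 kcal/mol above the separated molecules, in electronic energy with zero-point energy at ωB97M-V/def2-TZVP//B3LYP-D3(BJ)/def2-SVP in the gas phase. Enthalpy yields a barrier of 10.8 kcal/mol above the separated molecules, in enthalpy at ωB97M-V/def2-TZVP//B3LYP-D3(BJ)/def2-SVP in the gas phase. Free energy comes out as a barrier of 24.5 kcal/mol above the separated molecules, in free energy (harmonic, 1 atm) at ωB97M-V/def2-TZVP//B3LYP-D3(BJ)/def2-SVP in the gas phase. The treatment of low modes after Grimme places each vibration's entropy between that of a harmonic oscillator and that of a free rotor, closer to the rotor the softer the vibration, while zero-point energy and enthalpy stay harmonic. That treatment returns a barrier of 25.3 kcal/mol above the separated molecules, in free energy (low modes after Grimme, 1 atm) at ωB97M-V/def2-TZVP//B3LYP-D3(BJ)/def2-SVP in the gas phase. Changing the standard state gives a barrier of 22.6 kcal/mol above the separated molecules, in free energy (harmonic, 1 M) at ωB97M-V/def2-TZVP//B3LYP-D3(BJ)/def2-SVP in the gas phase. Its low-mode counterpart is a barrier of 23.4 kcal/mol above the separated molecules, in free energy (low modes after Grimme, 1 M) at ωB97M-V/def2-TZVP//B3LYP-D3(BJ)/def2-SVP in the gas phase.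

The level of theory is the next thing to vary, on fixed geometries. One set of structures, the saddle point and the minima on both sides as optimised at B3LYP-D3(BJ)/def2-SVP, gives a barrier in electronic energy above the separated molecules in the gas phase of 6.9 kcal/mol at B3LYP-D3(BJ)/def2-SVP, 6.5 kcal/mol at PBE0-D3(BJ)/def2-SVP, 8.5 kcal/mol at PBE0-D3(BJ)/def2-TZVP, 13.0 kcal/mol at ωB97X-D/def2-TZVP and 10.4 kcal/mol at ωB97M-V/def2-TZVP. Each of these can be set against the level of the geometry itself. Set against B3LYP-D3(BJ)/def2-SVP, PBE0-D3(BJ)/def2-SVP//B3LYP-D3(BJ)/def2-SVP moves the barrier, counted from the separated molecules, by 0.4 kcal/mol: the two values count as about the same; both barriers are in electronic energy in the gas phase. Then, set against B3LYP-D3(BJ)/def2-SVP, PBE0-D3(BJ)/def2-TZVP//B3LYP-D3(BJ)/def2-SVP raises the barrier, counted from the separated molecules, by 1.6 kcal/mol; both barriers are in electronic energy in the gas phase. Subsequently, set against B3LYP-D3(BJ)/def2-SVP, ωB97X-D/def2-TZVP//B3LYP-D3(BJ)/def2-SVP raises the barrier, counted from the separated molecules, by 6.1 kcal/mol; both barriers are in electronic energy in the gas phase.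

The barrier, counted from the separated molecules, rises by 1.8 kcal/mol on the way from the gas phase into a conductor-like polarizable continuum model of acetonitrile, at B3LYP-D3(BJ)/def2-SVP, in electronic energy. Next, the barrier, counted from the separated molecules, rises by 1.4 kcal/mol on the way from the gas phase into the SMD (solvation model based on density) continuum model of acetonitrile, at B3LYP-D3(BJ)/def2-SVP, in electronic energy. Then, the barrier, counted from the separated molecules, rises by 1.1 kcal/mol on the way from the gas phase into a conductor-like polarizable continuum model of toluene, at B3LYP-D3(BJ)/def2-SVP, in electronic energy.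

Where the step leads is the remaining question. The step has a reaction energy that comes to -55.5 kcal/mol between the minima at the two ends of the path, in electronic energy at ωB97M-V/def2-TZVP//B3LYP-D3(BJ)/def2-SVP in the gas phase. The geometry's own level has a reaction energy that comes to -49.5 kcal/mol between the minima at the two ends of the path, in electronic energy at B3LYP-D3(BJ)/def2-SVP in the gas phase. The two sides show a reaction energy that comes to -61.3 kcal/mol between the separate, relaxed molecules of the two sides, in electronic energy at ωB97M-V/def2-TZVP//B3LYP-D3(BJ)/def2-SVP in the gas phase. The blind forecast of -40.0 kcal/mol for the reaction energy in electronic energy between the separate, relaxed molecules of the two sides at ωB97M-V/def2-TZVP//B3LYP-D3(BJ)/def2-SVP in the gas phase proved 21.3 kcal/mol too high.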